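`CC(C)(C)[C@H:8]([CH3:4])[N+:2](C)(C)[O-:6]`

A tert-butyl group and a methyl carbon, C4, sit on C8, and C8 also carries the positively charged nitrogen N2, which bears two methyl groups and the negatively charged oxygen O6: `CC(C)(C)[C@H:8]([CH3:4])[N+:2](C)(C)[O-:6]>>CC(C)(C)[CH:8]=[CH2:4].C[N:2](C)[OH:6]`. The step drawn here, read from left to right, is a Cope elimination.

The reactant `[CH3:4][C@@H:8](C(C)(C)C)[N+:2](C)(C)[O-:6]` is an amine oxide, neutral overall, with its formal charges on N2 and O6. C8 is a stereocentre as drawn, with a hydrogen as its fourth group. H4 sits on C4 and passes from C4 to O6: H4-O6 forms and H4-C4 breaks. C8-N2 breaks in the same step, and C4-C8 rises to a double bond. Two neutral molecules result. One is the alkene `[CH2:4]=[CH:8]C(C)(C)C`, with the tert-butyl group on C8 and C4 as a methylene end, and there C8 is no stereocentre. The other is the hydroxylamine `C[N:2](C)[OH:6]`, with no formal charge on N2 or O6.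

As its zero a barrier has the reactant at its lowest located minimum; a solvent model enters by single points alone, on the geometries optimised in the gas phase; the barriers told here are electronic energies, all at B3LYP-D3(BJ)/def2-SVP. From the gas phase to a conductor-like polarizable continuum model of acetonitrile this step's barrier goes from 16.6 kcal/mol to 20.5 kcal/mol: a change of +3.9 kcal/mol. Among the steps counted for the class, 73 in all, the shift of the barrier has +4.5 kcal/mol as its median and +2.5 kcal/mol to +5.5 kcal/mol as the span of eight in ten; this step is one of the counted; it lies within that span. Should a further step of the class come up, its barrier in the gas phase plus 4.5 kcal/mol stands for the one in the conductor-like model of acetonitrile, the margin being 2.0 kcal/mol, the farthest that the span runs from its median; no error of a continuum model is in that margin, only the spread of the shift. This step's barrier by the rule is 16.6 kcal/mol plus 4.5 kcal/mol, which is 21.1 kcal/mol; in the conductor-like model of acetonitrile the calculation finds 20.5 kcal/mol; the gap, 0.6 kcal/mol, lies inside the margin; the barrier in the gas phase, left as it is, lies 3.9 kcal/mol from the value computed in the conductor-like model of acetonitrile. With the geometries unchanged, a better level, ωB97M-V/def2-TZVP, gives this step a gas-phase barrier of 25.8 kcal/mol.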